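At the reactant end of the path, before any bond has started to change, the reaction stands as drawn: `C/[CH:7]=[N+:5](/C)[O-:8].CCC/[CH:3]=[CH:9]/C>>CCC[C@H:3]1[O:8][N:5](C)[C@@H:7](C)[C@@H:9]1C`. As drawn, from left to right, this step is a 1,3-dipolar cycloaddition of a nitrone to an alkene.

On the left, C7 is double-bonded to N5, and each of these two atoms carries a methyl group. N5 bears the positive formal charge, and O8, bonded to N5, bears the negative one. In the other partner, C3 and C9 share the double bond, with a propyl chain on C3 and a methyl group on C9. On the right, a ring of five atoms is closed: C3, O8, N5, C7 and C9. Two bonds form to make it, C7-C9 and O8-C3. C7-N5 drops to a single bond, and so does C9-C3. The transition state here is endo, with the methyl group on C9 as the reference group.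

The atoms to watch are therefore C7 with C9, and O8 with C3. The setting, unless another is named: electronic energy, B3LYP-D3(BJ)/def2-SVP, the gas phase, with a barrier measured from the complex of the two partners. By bond order is meant the Wiberg bond order in the IAO basis. Where do these two pairs of atoms stand near the start of the stretch, and at what energy? In the calculation, at 2% of the stretch of the path in which the bonds change, the electronic energy at B3LYP-D3(BJ)/def2-SVP in the gas phase is 7.3 kcal/mol above the complex of the two partners, with C7-C9 at 2.74 Å (bond order 0.05), O8-C3 at 2.53 Å (0.06).

The next thing to locate is the saddle point between the two ends of the path. Where on the stretch does the transition state lie? The transition state comes at 47% of the stretch of the path in which the bonds change.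

How high does that saddle point stand? The calculation puts it at a barrier of 17.8 kcal/mol above the complex of the two partners, in electronic energy at B3LYP-D3(BJ)/def2-SVP in the gas phase. Beside it stands a barrier of 21.7 kcal/mol above the complex of the two partners, in electronic energy at ωB97M-V/def2-TZVP//B3LYP-D3(BJ)/def2-SVP in the gas phase.

How far have the two forming bonds come at this saddle point? The two forming bonds have made 38% of their change in bond order at the transition state, on average: by that measure (under 40% early, over 60% late) it is early; where it lies on the way, in per cent of the stretch, is another measure.

Along the path the bonds change in one stage. Beyond the saddle point, the same two pairs of atoms, C7 with C9 and O8 with C3, remain the ones to look at. What lengths and bond orders do C7-C9 and O8-C3 have close to the end of the stretch? Along the computed path, at 96% of the stretch of the path in which the bonds change, the electronic energy at B3LYP-D3(BJ)/def2-SVP in the gas phase is 10.7 kcal/mol below the complex of the two partners, with C7-C9 at 1.61 Å (bond order 0.93), O8-C3 at 1.63 Å (0.84).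

The point at 96% of that stretch is not the path's end: its energy stands 10.7 kcal/mol above the minimum at the product end of the path. The calculation gives a -21.4 kcal/mol reaction energy between the minima at the two ends of the path, in electronic energy at B3LYP-D3(BJ)/def2-SVP in the gas phase.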